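Question: in `N#C[C:8]#[CH:5].C[BH:1]C>>C[B:1](C)[C:8](C#N)=[CH2:5]`, C8-B1 and C5-H1 have to be made and B1-H1 has to be broken; what barrier does this step carry?

The step drawn here, read from left to right, is a hydroboration of an alkyne by a free monomeric borane, boron and hydrogen adding to one side over four centres.

The alkyne `[CH:5]#[C:8]C#N` has a carbon-carbon triple bond, C8-C5, at the end of its chain: C5 bears one hydrogen, and C8 bears the cyano group. The borane `C[BH:1]C` has three substituents on B1: two methyl groups and H1. Of the two alkyne carbons, C8, the one with the cyano group, takes boron, and C5, the terminal one, takes H1. The product `[CH2:5]=[C:8](C#N)[B:1](C)C` is an alkene: C8-C5 is now drawn as a double bond, C8 bears the dimethylboryl group beside the cyano group, and C5 is a methylene end with the former H1 as one of its two hydrogens.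

Gas phase, electronic energies, barriers from the separated molecules; the geometries come from B3LYP-D3(BJ)/def2-SVP. 11.1 kcal/mol at B3LYP/def2-SVP, 5.4 kcal/mol at B3LYP-D3(BJ)/def2-SVP: this step's barrier moves by -5.7 kcal/mol between the two. In its class, 67 steps computed alike, the same change comes to -6.1 kcal/mol in the median and to between -8.1 kcal/mol and -5.0 kcal/mol in eight of ten: this step lies inside that span. The barrier at B3LYP-D3(BJ)/def2-SVP of a next step computed alike is estimated by its barrier at B3LYP/def2-SVP with the class's median added, give or take 2.0 kcal/mol: of the steps counted, eight of ten or more bear that out. If nothing is added, this step's barrier at B3LYP/def2-SVP is 5.7 kcal/mol off the one at B3LYP-D3(BJ)/def2-SVP; the class's median added gives a sum of 5.0 kcal/mol, 0.4 kcal/mol away: within the allowance. This step is one of the 67 steps counted.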